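`C=C/[CH:4]=[N+:9](\C)[CH2-:7].C[Se][CH:3]=[CH2:5]>>C=C[C@@H:4]1[N:9](C)[CH2:7][CH2:5][C@H:3]1[Se]C`

`C=C/[CH:4]=[N+:9](\C)[CH2-:7].CO[CH:3]=[CH2:5]>>C=C[C@@H:4]1[N:9](C)[CH2:7][CH2:5][C@H:3]1OC`

The two reactions shown share their class: either one, taken from left to right as drawn, is a 1,3-dipolar cycloaddition of an azomethine ylide to an alkene.

Both members have the same azomethine ylide on the left-hand side. In this ylide N9 carries a formal positive charge and is double-bonded to C4, which bears a vinyl group; N9 is also bonded to a methyl group and to the methylene end C7, which carries a formal negative charge. The second species on the left-hand side is an alkene with the double bond C3-C5: C5 is a terminal methylene carbon, and C3 bears the group that varies. On the right-hand side of each reaction stands one neutral molecule with a saturated five-membered ring of C4, N9, C7, C5 and C3. Two bonds are new there: C4-C3 forms and C7-C5 forms. C4-N9 drops to a single bond, C3-C5 drops to a single bond, and the two formal charges are gone. No bond between two atoms breaks. The one group changed stands on C3: the methylseleno member has a methylseleno group there, bound through selenium, and the methoxy member a methoxy group, bound through oxygen. On each side this group sits directly on C3, an atom whose bonds change: on the left-hand side on a carbon of the alkene, on the right-hand side on a ring carbon between C4 and C5.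

The same structures, those optimised at B3LYP-D3(BJ)/def2-SVP, are used at both levels; both reaction energies are defined alike: the difference between the separate, relaxed molecules of the two sides, with the left-hand side subtracted; only the level changes; the reaction energies stay electronic and in the gas phase; which member has the lower, that is the more negative, reaction energy is said only for differences above 1.0 kcal/mol.

The reaction energies at B3LYP/def2-SVP are -52.1 kcal/mol (the methylseleno member) and -50.0 kcal/mol (the methoxy member), so that the methylseleno member lies 2.1 kcal/mol lower.

At B3LYP-D3(BJ)/def2-SVP, -60.5 kcal/mol is computed as the reaction energy of the methylseleno member, -57.2 kcal/mol as that of the methoxy member: a difference of 3.3 kcal/mol, and the methylseleno member lies lower.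

Run the methoxy member's reaction forwards and the methylseleno member's backwards, on paper: the energy of that exchange is the methoxy member's reaction energy less the methylseleno member's.

On going from B3LYP/def2-SVP to B3LYP-D3(BJ)/def2-SVP the reaction energy of the methylseleno member shifts by -8.4 kcal/mol, the one of the methoxy member by -7.2 kcal/mol; the difference was +2.1 kcal/mol and becomes +3.3 kcal/mol: a change of 1.2 kcal/mol.

Within the class (603 counted pairs from 487 reactions), the median sizes are 7.7 kcal/mol for the shift of a reaction energy and 0.8 kcal/mol for the change of a difference; in eight pairs out of ten the change stays at 1.4 kcal/mol or less; ranking is possible at B3LYP/def2-SVP for 487 pairs: at B3LYP-D3(BJ)/def2-SVP the ranking comes out the same in 442, opposite in 2, too close to call in 43; the pairs counted for the class include this pair.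

On a further pair from this class, the difference at B3LYP/def2-SVP is kept as the estimate at B3LYP-D3(BJ)/def2-SVP, with 1.4 kcal/mol either way covering eight cases out of ten; the ranking is kept in 442 of 487 ranked pairs; one reaction energy alone shifts by 7.7 kcal/mol in the median, at least double the 0.8 kcal/mol of a difference; whether either level is right in itself, these counts do not say.

For this pair the rule is off by 1.2 kcal/mol, a miss within the 1.4 kcal/mol that covers eight pairs in ten; at B3LYP/def2-SVP as at B3LYP-D3(BJ)/def2-SVP, the lower reaction energy belongs to the methylseleno member.

How often such an estimate holds was counted on some computed cases of the class; for further cases it may hold less often.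

The reaction energies are better taken from ωB97M-V/def2-TZVP, which on the same geometries gives -69.6 kcal/mol for the methylseleno member and -65.9 kcal/mol for the methoxy member.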